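Let us begin with what stands on the board. `C/[N:1]=[N+:4](\C)[N-:5]C(C)=O` is a chain of three nitrogen atoms. N1 at one end carries a methyl group. N4 in the middle carries a second methyl group and the formal positive charge. N5 at the other end carries the acetyl group and the formal negative charge. Across from it we draw `[CH:2]#[C:6]c1cccnc1`, a terminal alkyne. C2 bears a hydrogen atom and nothing else, and C6 bears the pyridine ring.

We can see two ways to join these molecules. On path 1, N1-C2 forms and N5-C6 forms, giving `CC(=O)[N:5]1[C:6](c2cccnc2)=[CH:2][N:1](C)[N:4]1C`. In that product N5, with its acetyl group, is bonded to C6, with its pyridine ring. On path 2, N1-C6 forms and N5-C2 forms, giving `CC(=O)[N:5]1[CH:2]=[C:6](c2cccnc2)[N:1](C)[N:4]1C`. In that product N5 is bonded to the carbon with the hydrogen atom, and N1, with its methyl group, is bonded to the carbon with the ring. Some things are common to both paths. In each, the reacting atoms form a ring of five atoms at the transition state. In each drawn product, N1-N4 has dropped to a single bond, and C2-C6 has become the double bond of the ring.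

What can the structures alone tell us about this fork? The forecaster reasoned that the highest filled orbital of the nitrogen chain would have its largest weight at N5. It reasoned that the lowest empty orbital of the alkyne would lean toward C2, and that the main interaction would pair N5 with C2 and N1 with C6. The forecaster argued that path 2 would keep the acetyl group away from the pyridine ring. The forecaster expected that path 2 would have the lower barrier, and that the gap between the paths would stay moderate.

Energies are given in electronic energy at ωB97M-V/def2-TZVP//B3LYP-D3(BJ)/def2-SVP in the gas phase, unless something else is named, and a barrier is counted from the separated molecules. The blind forecast that path 2 would have the lower barrier holds: the barrier in electronic energy above the separated molecules at ωB97M-V/def2-TZVP//B3LYP-D3(BJ)/def2-SVP in the gas phase on path 1, 14.5 kcal/mol, is higher than that on path 2, 10.7 kcal/mol. On the size of the separation, the blind forecast of 2.5 kcal/mol for the gap by which path 2 would lie below the other, both barriers taken in electronic energy above the separated molecules at ωB97M-V/def2-TZVP//B3LYP-D3(BJ)/def2-SVP in the gas phase, came out 1.3 kcal/mol too small, which counts as a hit.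

Now we walk along each path to its transition state. The bond orders are of Wiberg's kind, in the IAO basis, at B3LYP-D3(BJ)/def2-SVP. We take path 1 to begin with, where N1-C2 has made 40% of its change in bond order at the transition state of path 1, and N5-C6 has made 18% of its change in bond order. At the transition state of path 1, N5-C6 is less advanced than N1-C2. Path 2 brings the other pairing of atoms. Here N1-C6 has made 25% of its change in bond order at the transition state of path 2, and N5-C2 has made 36% of its change in bond order.

With both paths walked, we come back to the two barriers. Path 2 is favoured over path 1, of the paths computed, and the barrier in electronic energy above the separated molecules at ωB97M-V/def2-TZVP//B3LYP-D3(BJ)/def2-SVP in the gas phase of path 2 lies 3.8 kcal/mol below that of path 1.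

What sets the two transition states apart? We can put that to them one question at a time. How much of the change have the two forming bonds made at each transition state? The mean share of their change in bond order that the two forming bonds have made at the transition state of path 1, 29%, and that at the transition state of path 2, 30%, are about the same. How evenly do the two bonds share that change? The synchronicity at the transition state of path 2, 0.83, is larger than that at the transition state of path 1, 0.64. And where do the transition states stand on the way from reactants to products? The transition state is early in both paths.

We still have the two ring products to write beside each other on the board. As for those products, the reaction energy in electronic energy between the separate, relaxed molecules of the two sides at ωB97M-V/def2-TZVP//B3LYP-D3(BJ)/def2-SVP in the gas phase on path 1, -64.2 kcal/mol, is higher than that on path 2, -66.6 kcal/mol. For the barriers once more, the barrier in electronic energy above the separated molecules at B3LYP-D3(BJ)/def2-SVP in the gas phase on path 1, 5.9 kcal/mol, is higher than that on path 2, 4.5 kcal/mol.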